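How far along its path does the saddle point of the step drawn here lie, and where does that place it among the steps of its own class?

The answer starts from the groups on the reacting atoms. The reactant `C[N:8]([SiH3:1])[C:5](c1cccc(Cl)c1)=[O:6]` is an amide whose nitrogen, N8, carries a methyl group and a silyl group beside the carbonyl carbon C5. The silicon of that silyl group, Si1, bears three hydrogens, and N8 is its fourth neighbour. C5 carries the doubly bonded oxygen O6 and, as its third neighbour, a phenyl ring with a chlorine at the meta position. O6 has C5 as its sole neighbour. The product is `C/[N:8]=[C:5](\c1cccc(Cl)c1)[O:6][SiH3:1]`, a silyl imidate. As drawn, from left to right, this step is a 1,3-shift of a silyl group from nitrogen to oxygen.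

Read atom by atom, the change is confined to four bonds. The bond Si1-O6 forms and the bond Si1-N8 breaks. N8-C5 rises to a double bond and C5-O6 drops to a single bond. So one bond forms, one breaks and two change their order, all in the same step. Si1 travels from N8 to O6 with its three hydrogens. N8 goes from three neighbours to two: on the right it is bonded to C5 and the methyl carbon only. O6 goes from one neighbour to two, and on the right it is the link between C5 and Si1. Si1 has four neighbours on both sides, and C5 has three on both sides: N8, O6 and the ring carbon. The methyl group stays on N8 and the chlorinated phenyl ring stays on C5. The chain from the methyl carbon through N8 and C5 to the ring stays connected in the same sequence. The only ring in either structure is the benzene ring of six carbons, and the chlorine stays on it. Neither structure carries a formal charge, and the two structures are isomers.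

Counted from the minimum at the reactant end of the path, the energies are electronic, at B3LYP-D3(BJ)/def2-SVP in the gas phase; how far a bond has come is measured by the share made of its change in Wiberg bond order from end to end of the path. This step's barrier is 11.9 kcal/mol and its reaction energy +4.7 kcal/mol. The saddle point in numbers: Si1-O6 1.92 Å (bond order 0.46) and Si1-N8 2.01 Å (bond order 0.47). 53%: so far, on the mean, the two forming and breaking bonds have come at the saddle point; over 120 steps of the class, computed alike, the median is 51%, and the middle eight tenths run from 48% to 55%: this step lies inside that span. These steps split at their median reaction energy, +4.6 kcal/mol: the less uphill half has its saddle points at a median of 49%, the other half at 52%: 3 points apart, the less uphill half the less far along, but step by step the tie is weak (a correlation of +0.49 between reaction energy and progress; under +0.50): in this class the two halves do not part clearly; this step is of the more uphill half. Beside two other classes computed alike, from the most downhill on, each with its median reaction energy and the median of how far the bonds have come at its saddle points: a 1,3-dipolar cycloaddition of a diazo compound to an alkyne, 252 steps: -44.3 kcal/mol, 26%; a 1,3-dipolar cycloaddition of a diazo compound to a carbonyl group, 68 steps: -10.5 kcal/mol, 42%; this step's class, 120 steps: +4.6 kcal/mol, 51%. A next step of this step's class has 4 points to allow for around the class's median: eight of ten or more of its steps keep within that.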